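In `CC(C)C/[CH:9]=[CH:2]/[O:8][CH2:7]/[CH:3]=[CH:4]/C` an oxygen atom, O8, joins two unsaturated arms. On one side O8 is bonded to C2, which is doubly bonded to C9, and C9 carries an isobutyl group. On the other side O8 is bonded to the methylene carbon C7, which is followed by the double bond between C3 and C4, and C4 carries a methyl group.

Which bonds must change to reach `CC(C)C[C@H:9]([C@@H:4](C)[CH:3]=[CH2:7])[CH:2]=[O:8]`? C9-C4 forms and O8-C7 breaks. C2-O8 rises to a double bond, giving the aldehyde group, and C7-C3 rises to a double bond, giving the vinyl end. C9-C2 drops to a single bond, and C3-C4 drops to a single bond. C9 and C4 both become stereocentres in the product.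

What shape does the saddle point take? The reacting atoms C9, C2, O8, C7, C3 and C4 form a ring of six atoms there, in a chair. The saddle point and the minima on both sides were optimised at B3LYP-D3(BJ)/def2-SVP, and all other levels are single points on those structures.

How high is the barrier at the geometry's own level, and what does the step release? A convention comes in here: barriers are counted from the reactant at its lowest located minimum; unless something else is named they are given in electronic energy, in the gas phase, at B3LYP-D3(BJ)/def2-SVP. The climb to the chair comes out as a barrier of 26.8 kcal/mol in electronic energy above the reactant at its lowest located minimum at B3LYP-D3(BJ)/def2-SVP in the gas phase. Across the whole step there is a -11.6 kcal/mol reaction energy in electronic energy between the separate, relaxed molecules of the two sides at B3LYP-D3(BJ)/def2-SVP in the gas phase.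

What does the same functional give with the other two basis sets? With the Pople basis the calculation finds a barrier of 24.9 kcal/mol in electronic energy above the reactant at its lowest located minimum at B3LYP-D3(BJ)/6-31G(d)//B3LYP-D3(BJ)/def2-SVP in the gas phase. As a shift, going from B3LYP-D3(BJ)/def2-SVP to B3LYP-D3(BJ)/6-31G(d)//B3LYP-D3(BJ)/def2-SVP, in electronic energy in the gas phase, lowers the barrier, counted from the reactant at its lowest located minimum, by 1.9 kcal/mol. With the triple-zeta basis the result is a barrier of 24.9 kcal/mol in electronic energy above the reactant at its lowest located minimum at B3LYP-D3(BJ)/def2-TZVP//B3LYP-D3(BJ)/def2-SVP in the gas phase, beside a -11.9 kcal/mol reaction energy in electronic energy between the separate, relaxed molecules of the two sides at B3LYP-D3(BJ)/def2-TZVP//B3LYP-D3(BJ)/def2-SVP in the gas phase.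

What comes of the second hybrid in the geometry's own basis set? This single point yields a barrier of 30.2 kcal/mol in electronic energy above the reactant at its lowest located minimum at PBE0-D3(BJ)/def2-SVP//B3LYP-D3(BJ)/def2-SVP in the gas phase. Against the starting level, going from B3LYP-D3(BJ)/def2-SVP to PBE0-D3(BJ)/def2-SVP//B3LYP-D3(BJ)/def2-SVP, in electronic energy in the gas phase, raises the barrier, counted from the reactant at its lowest located minimum, by 3.4 kcal/mol.

And the two range-separated levels? For the one in the geometry's own basis set, going from B3LYP-D3(BJ)/def2-SVP to ωB97X-D/def2-SVP//B3LYP-D3(BJ)/def2-SVP, in electronic energy in the gas phase, raises the barrier, counted from the reactant at its lowest located minimum, by 7.2 kcal/mol. For the other, going from B3LYP-D3(BJ)/def2-SVP to ωB97M-V/def2-TZVP//B3LYP-D3(BJ)/def2-SVP, in electronic energy in the gas phase, raises the barrier, counted from the reactant at its lowest located minimum, by 5.5 kcal/mol.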